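`Fc1cccc([C:5]#[N+:4][O-:6])c1.FC(F)(F)[C:7]#[CH:8]>>Fc1cccc(-[c:5]2[n:4][o:6][c:7](C(F)(F)F)[cH:8]2)c1`

`Fc1cccc([C:5]#[N+:4][O-:6])c1.CCO[C:7]#[CH:8]>>CCO[c:7]1[o:6][n:4][c:5](-c2cccc(F)c2)[cH:8]1`

Each of the two reactions drawn here, read from left to right, is a 1,3-dipolar cycloaddition of a nitrile oxide to an alkyne.

The same nitrile oxide enters both reactions: the unit C5, N4, O6, with a formal positive charge on N4 and a formal negative charge on O6. C5 carries a phenyl ring with a fluorine atom meta to it, and this ring takes no part in the bond changes. The partner in each reaction is a terminal alkyne with the triple bond C8-C7, and C8 bears a hydrogen atom. In both reactions the same two bonds form, C5-C8 and O6-C7, and no bond breaks as drawn. C5-N4 and C8-C7, both triple in the reactants, stand as bonds of the new ring in the products. The one group that differs sits on C7. In the trifluoromethyl member the alkyne is trifluoropropyne, and C7 carries a carbon atom with three fluorine atoms. In the ethoxy member the alkyne is ethoxyacetylene, and C7 carries the oxygen atom of the ethoxy group. C7 is an atom that gains a bond, O6-C7, so the varied group stands directly on a reacting atom. Each product is an isoxazole, a ring of five atoms in the sequence O6, N4, C5, C8, C7. The fluorophenyl ring sits on C5, a hydrogen atom on C8, and the trifluoromethyl or ethoxy group on C7.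

Every barrier below is an electronic energy at B3LYP-D3(BJ)/def2-SVP; one set of geometries, from the gas phase, serves both media; the two barriers have the same kind of zero: the separated molecules; two barriers that lie 1.0 kcal/mol or less apart count as too close to call.

In the gas phase one finds a barrier of 9.0 kcal/mol for the trifluoromethyl member and of 7.3 kcal/mol for the ethoxy member: the ethoxy member has the lower barrier, by 1.7 kcal/mol.

In a conductor-like polarizable continuum model of acetonitrile the barrier is 9.7 kcal/mol for the trifluoromethyl member and 10.2 kcal/mol for the ethoxy member; the gap, 0.5 kcal/mol, is too close to call.

Between the gas phase and the conductor-like model of acetonitrile the two barriers move by +0.7 kcal/mol (the trifluoromethyl member) and +2.9 kcal/mol (the ethoxy member); with its sign, as the ethoxy member's barrier less the trifluoromethyl member's, the gap reads -1.7 kcal/mol and then +0.5 kcal/mol: a move of 2.2 kcal/mol.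

With 244 pairs of 171 reactions of this class counted, the median size of a barrier's move is 2.0 kcal/mol, that of a gap's move 0.4 kcal/mol; 0.9 kcal/mol or less is the move of eight gaps in ten; of the 130 pairs with a called gap in the gas phase the order is the same in the conductor-like model of acetonitrile for 107, the other way round for none and too close to call for 23; this pair is among those counted.

If a further pair of this class is in question, the estimate of the gap in the conductor-like model of acetonitrile is the gap in the gas phase, to within 0.9 kcal/mol in eight cases of ten; a barrier by itself moves by 2.0 kcal/mol in the median, at least twice as far as a gap (0.4 kcal/mol); these numbers are on the change of medium alone, not on how true the continuum model is.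

This pair's own move of the gap, 2.2 kcal/mol, lies beyond the 0.9 kcal/mol that covers eight cases of ten; and the order that is called in the gas phase cannot be called in the conductor-like model of acetonitrile.

How often such an estimate holds was counted on some computed cases of the class; for further cases it may hold less often.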